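`Cc1c[o+][c-:1][n:5]1[CH:3]=O`

C1-C3 has to be made and C3-N5 has to be broken in `Cc1c[o+][c-:1][n:5]1[CH:3]=O>>Cc1co[c:1]([CH:3]=O)[n:5]1`. A carbon-carbon bond forms and a carbon-nitrogen bond breaks: this step and the other members of its class, steps that start from one molecule, taken from a public data set and computed anew, share this pattern of bonds. Of a structure only the changing bonds, and which of them have an atom in common, decide on membership; 10 non-hydrogen atoms is the largest member's size.

What is the starting molecule? It is `Cc1c[o+][c-:1][n:5]1[CH:3]=O`, a single five-membered ring whose members are three carbons, one nitrogen and one oxygen. The ring oxygen carries a formal positive charge and its neighbour C1 a formal negative charge, which leaves the molecule as a whole neutral.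

What sits at the reacting atoms? C1 stands between the ring oxygen and N5, and it bears neither a hydrogen nor a group. N5 has three neighbours: C1, the ring carbon that bears the methyl group, and C3. C3 lies outside the ring as the carbon of a formyl group, with one hydrogen and a double bond to oxygen.

How do the reacting atoms stand to one another? C1 and C3 are both neighbours of N5, and the ring bond between C1 and N5 joins the two reacting ring atoms.

What is new in the product? In `Cc1co[c:1]([CH:3]=O)[n:5]1` C1 bears the formyl group through the new C1-C3 bond, N5 now has two neighbours, both in the ring, and both formal charges are gone.

Barriers from the minimum at the reactant end of the path, in electronic energy, in the gas phase, on geometries optimised at B3LYP-D3(BJ)/def2-SVP.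

At M06-2X/def2-TZVP this step's barrier is 34.8 kcal/mol, at ωB97M-V/def2-TZVP 34.7 kcal/mol: a move by -0.1 kcal/mol. Over 155 steps of the class, computed alike, that change has a median of -0.4 kcal/mol; its middle eight tenths run from -1.3 kcal/mol to +1.2 kcal/mol: this step lies inside that span. Between M06-2X/def2-TZVP and ωB97M-V/def2-TZVP the class's median move is small, -0.4 kcal/mol: on a next step of this class computed alike it is the allowance that counts: 1.6 kcal/mol around the barrier at M06-2X/def2-TZVP with the median added, as in eight of ten or more of these steps. Taken as it is, this step's barrier at M06-2X/def2-TZVP misses the one at ωB97M-V/def2-TZVP by 0.1 kcal/mol; the class's median added gives a sum of 34.4 kcal/mol, 0.3 kcal/mol away: within the allowance; for this one step adding the median widens the miss. This step belongs to the 155 steps counted.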